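What could the forecaster see, and what lay out of sight? The structures and the bonds that change were in view; every number of the calculation was hidden. The reaction as drawn is `C/[C:3](N)=[C:4](/N)[CH2:9][OH:8]>>C[C@:3](N)([OH:8])[C:4](N)=[CH2:9]`. Reading the two sides, O8 is bonded to C9 on the left and to C3 on the right. C3-O8 forms and C9-O8 breaks, while C4-C3 drops to a single bond and C9-C4 rises to a double bond. C3 carries a methyl group and an amino group, and C4 carries a second amino group. At the transition state the reacting atoms form a ring of four atoms.

What can be argued from that alone? The forecaster reasoned that O8 would have to bridge two carbons separated by a third while the double bond moved, and that this would be costly. It reasoned that positive charge would build on the carbon frame as O8 departed. The forecaster expected the nitrogen lone pair on C3 to donate into that charge, and mistakenly expected the amino group on C4 to spread it further, though C4 is the middle carbon of the allyl unit and resonance puts no charge there. It pictured a transition state with strong ion-pair character. The forecaster judged that this stabilization would bring the barrier down and still leave a demanding step.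

The forecaster reasoned that O8 would sit roughly equidistant between C3 and C9. It argued that the forming contact to C3 should be slightly longer than the breaking contact to C9, because C3 would become more cationic and carries two groups. It expected the two ends of the path to be of comparable stability, so the transition state should lie close to the midpoint.

Now each of these needs its number. What follows is electronic energy at ωB97M-V/def2-TZVP on geometries from B3LYP-D3(BJ)/def2-SVP in the gas phase wherever nothing else is named, with each barrier counted from the minimum at the reactant end of the path. How do the two ends of the path compare? The calculation has a reaction energy in electronic energy between the minima at the two ends of the path at ωB97M-V/def2-TZVP//B3LYP-D3(BJ)/def2-SVP in the gas phase that comes to -9.1 kcal/mol. At this level the two ends lie further apart in energy than the forecaster expected, with the product end lower. And how high is the climb between them? It comes out as a barrier of 57.1 kcal/mol in electronic energy above the minimum at the reactant end of the path at ωB97M-V/def2-TZVP//B3LYP-D3(BJ)/def2-SVP in the gas phase. The blind forecast of 36.0 kcal/mol for the barrier in electronic energy above the minimum at the reactant end of the path at ωB97M-V/def2-TZVP//B3LYP-D3(BJ)/def2-SVP in the gas phase lies 21.1 kcal/mol under the calculated value.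

Next, the geometry, and a distance needs a scale. The path starts with a C9-O8 distance of 1.43 Å at the reactant end of the path and ends with a C3-O8 distance of 1.42 Å at the product end of the path. The saddle point between them carries a single imaginary frequency of 378i cm-1, and its structure has a C3-O8 distance of 2.42 Å at the transition state. The forecast of 2.10 Å for C3-O8 is 0.32 Å shorter than the calculated value. The other contact stands at a C9-O8 distance of 2.33 Å. The forecast of 2.00 Å for C9-O8 is 0.33 Å shorter than the calculated value. Set side by side, C9-O8 at the transition state, 2.33 Å, is shorter than C3-O8, 2.42 Å.

Distances alone leave open how far each bond has come, and that needs a measure of bonding. The charges are IAO charges and the bond orders are of Wiberg's kind, in the IAO basis, at B3LYP-D3(BJ)/def2-SVP. For the two bonds to O8, the optimised structure has C3-O8 with a bond order of 0.23 at the transition state and C9-O8 with a bond order of 0.29. Within the carbon frame it has C4-C3 with a bond order of 1.23 and C9-C4 with a bond order of 1.57. On the scale of each bond's own change, C3-O8 has covered 23% of the way to its product bond order, and C9-O8 has covered 70% of the way to its product bond order. What does the motion across the saddle point involve? Of the stretching of the two forming and breaking bonds in the imaginary mode, C3-O8 makes up 34%. Then the sequence: along the path C9-O8 changes before C3-O8, and along the path the bonds change in one stage.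

One question remains: where on the path does the transition state stand? The two forming and breaking bonds have made 46% of their change in bond order on average at the transition state. The blind forecast that the transition state would be central holds: the saddle point is central.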